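In `C[C:3]1=[CH:2]C[CH:6]=[CH:8]1.FC[CH:4]=[O:9]>>C[C:3]1=[CH:8][C@@H:6]2C[C@H:2]1[C@H:4](CF)[O:9]2` the diene `C[C:3]1=[CH:2]C[CH:6]=[CH:8]1` carries a methyl group on C3, and the aldehyde `[O:9]=[CH:4]CF` carries a fluoromethyl group on its carbonyl carbon C4. C3 gains no new bond, yet it stands directly next to C2, one of the two ends of the diene. Two bonds form, C2-C4 and C6-O9. As drawn, C2-C3 and C8-C6 drop to single bonds, C3-C8 rises to a double bond, and C4-O9 drops to a single bond. The reacting atoms form a ring of six atoms, endo in both members. The second member starts from `COC(=O)[C:3]1=[CH:2]C[CH:6]=[CH:8]1`, with a methoxycarbonyl group on C3 in place of the methyl group and the same aldehyde.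

The forecaster reasoned that the fluorine would make C4 electrophilic and that the aldehyde would run best with a diene whose end C2 would carry nucleophilic character. A methyl group on C3 should push electron density toward C2. A methoxycarbonyl group on C3 should withdraw density from the diene and leave C2 electron-poor, so the attack of C4 at C2 should be mismatched. The forecaster reasoned that forming the bond at C2 would break the conjugation between the ester and the C2-C3 double bond. Both effects should point one way, so the methyl member should have the lower barrier, and the gap between the two should be clear.

Energies are given in electronic energy at ωB97M-V/def2-TZVP//B3LYP-D3(BJ)/def2-SVP in the gas phase and a barrier is counted from the separated molecules, unless something else is named. The blind forecast that the methyl member would have the lower barrier holds: the barrier in electronic energy above the separated molecules at ωB97M-V/def2-TZVP//B3LYP-D3(BJ)/def2-SVP in the gas phase for the methyl member, 14.6 kcal/mol, is lower than that for the methoxycarbonyl member, 17.7 kcal/mol. On the size of the gap, the blind forecast of 3.0 kcal/mol for the gap by which the methyl member would lie below the other, both barriers taken in electronic energy above the separated molecules at ωB97M-V/def2-TZVP//B3LYP-D3(BJ)/def2-SVP in the gas phase, came out 0.1 kcal/mol too small, which counts as a hit. From one member to the other, the barrier in electronic energy above the separated molecules at ωB97M-V/def2-TZVP//B3LYP-D3(BJ)/def2-SVP in the gas phase of the methoxycarbonyl member lies 3.1 kcal/mol above that of the methyl member.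

The transition states come next. Charges are IAO charges and bond orders are Wiberg bond orders in the IAO basis, at B3LYP-D3(BJ)/def2-SVP. The new bond at C2 stands beside the changed group, and C6-O9 closes at the far end of the diene. At the transition state of the methyl member, C2-C4 is further along than C6-O9, and C2-C4 is further along than C6-O9 at the transition state of the methoxycarbonyl member. The transition state is central in both members. The two members are about the same in the share of its change in bond order that C2-C4 has made, the share of its change in bond order that C6-O9 has made, the charge on C6 and the charge on C4, all at the transition state. At the atom beside the changed group, the charge on C2 at the transition state of the methyl member, -0.15 e, is more negative than that at the transition state of the methoxycarbonyl member, -0.12 e. At the oxygen end of the other new bond, the charge on O9 at the transition state of the methoxycarbonyl member, -0.46 e, is more positive than that at the transition state of the methyl member, -0.49 e.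

The step ends at the products `CC1=C[C@@H]2C[C@H]1[C@H](CF)O2` and `COC(=O)C1=C[C@H]2C[C@@H]1[C@@H](CF)O2`, and the reaction energy in electronic energy between the separate, relaxed molecules of the two sides at ωB97M-V/def2-TZVP//B3LYP-D3(BJ)/def2-SVP in the gas phase for the methyl member, -16.3 kcal/mol, is lower than that for the methoxycarbonyl member, -14.9 kcal/mol. Beside these values stands a second pair of barriers: the barrier in electronic energy above the separated molecules at B3LYP-D3(BJ)/def2-SVP in the gas phase for the methoxycarbonyl member, 12.4 kcal/mol, is higher than that for the methyl member, 9.6 kcal/mol.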